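Question: which bonds change in `FC(F)(F)O[C:8]1=[CH:2][CH2:3]O[CH2:9]1>>FC(F)(F)O[c:8]1[cH:2][cH:3]o[cH:9]1.[H][H]`, and what barrier does the step have?

H3-H9 forms, while H3-C3 and C9-H9 break: one bond is made and two are broken, and all three involve hydrogen. The reactant `FC(F)(F)O[C:8]1=[CH:2][CH2:3]O[CH2:9]1` is a five-membered ring made of C8, C2, C3, the ring oxygen and C9. Its one double bond lies between C2 and C8, and the trifluoromethoxy group is attached through its oxygen to C8. C3 and C9 are the two ring carbons bonded to the ring oxygen, and each carries two hydrogens as drawn. H3 is one of the pair on C3 and H9 is one of the pair on C9, so the hydrogen molecule `[H][H]` is built from one hydrogen of each of these carbons. The ring oxygen stands between C3 and C9, so H3 and H9 start on carbons that share no bond with each other.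

Taking one hydrogen from each of C3 and C9 leaves both carbons one bond short. C3-C2 rises to a double bond and C8-C9 rises to a double bond, and C2-C8 drops to a single bond. The ring carbons then run C3, C2, C8, C9 with double, single and double bonds in turn, and the ring oxygen links C9 back to C3. That is the furan `FC(F)(F)O[c:8]1[cH:2][cH:3]o[cH:9]1`, which has the same five ring atoms and the trifluoromethoxy group still on C8. C2 and C8 lose no atom: C2 keeps its one hydrogen, and C8 keeps the group. The oxygen of that group, the ring oxygen and the three fluorines keep all their bonds as drawn. The step runs through one saddle point between the reactant and the two products, and the height of that saddle point is the remaining question.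

Each number in a solvent rests on single points at the gas-phase geometries, in electronic energy at B3LYP-D3(BJ)/def2-SVP, and is set against the gas phase; the barrier is counted from the minimum at the reactant end of the path; up to 0.5 kcal/mol counts as about the same. The calculation gives this step a barrier of 52.6 kcal/mol in the gas phase. Acetonitrile raises the barrier by 0.2 kcal/mol in the conductor-like model and raises it by 0.4 kcal/mol in SMD: both count as about the same as in the gas phase. Toluene raises the barrier by 0.1 kcal/mol in the conductor-like model and raises it by 0.4 kcal/mol in SMD: both count as about the same as in the gas phase. In the conductor-like model the barrier comes out about the same in acetonitrile and in toluene: 0.1 kcal/mol apart. Charges are IAO charges. The named atoms are H3, H9, C2, C3, C8 and C9 as drawn: H3-H9 forms, H3-C3 and C9-H9 break, C3-C2 and C8-C9 rise to double bonds, and C2-C8 drops to a single bond. Signs aside, the named atoms bear 0.31 e less charge at the transition state than at the reactant end of the path. In every 100 steps computed alike whose named atoms bear over 0.10 e less charge, signs aside, at the transition state, acetonitrile in the conductor-like model lowers the barrier in 31, raises it in 33 and leaves it about the same in 36: this step belongs to the 36 with about the same barrier; in SMD acetonitrile leaves this step's barrier about the same.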